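A: In `CCCc1cc[c:8]([N:4]=[N+:3]=[N-:6])[n:2]c1>>CCCc1cc[c:8]2[n:4][n:3][n:6][n:2]2c1` the one bond to make is N2-N6, and the structures as drawn show none that has to break.

B: Which atoms are those?

A: N2 is the ring nitrogen of the pyridine, and N6 is the terminal nitrogen of the azide group. That group stands on C8, the ring carbon next to N2, and it is attached through N4, with N3 in the middle of the chain.

B: How is the chain bonded as drawn?

A: C8 and N4 share a single bond, N4 and N3 a double bond, and N3 and N6 a double bond. N3 bears a formal plus charge and N6 a formal minus charge.

B: How many atoms lie on the path from N6 back to N2?

A: Three: N3, N4 and C8. The product `CCCc1ccc2nnnn2c1` carries a five-membered ring fused to the six-membered ring of the pyridine.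

B: Does anything leave?

A: Nothing does. Reactant and product hold the same atoms, all three azide nitrogens stay, and the product is drawn with no formal charges.

B: What becomes of N2?

A: It is bonded to two atoms in the reactant and to three in the product, and with C8 it is one of the two atoms that the rings share.

B: And the propyl group?

A: It stands on the ring carbon opposite C8, it bears no label, and none of its bonds change.

B: How high is the barrier to closing this ring?

A: Each number in a solvent rests on single points at the gas-phase geometries, in electronic energy at B3LYP-D3(BJ)/def2-SVP, and is set against the gas phase; the barrier is counted from the minimum at the reactant end of the path; up to 0.5 kcal/mol counts as about the same.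

B: The calculation finds a barrier of 20.4 kcal/mol in the gas phase.

A: In the conductor-like model acetonitrile lowers the barrier by 1.6 kcal/mol and toluene lowers it by 0.8 kcal/mol.

B: In SMD acetonitrile lowers the barrier by 2.4 kcal/mol and toluene lowers it by 1.5 kcal/mol.

A: For acetonitrile SMD leaves the barrier 0.8 kcal/mol below the conductor-like model's, the larger of the two gaps between the models.

B: Charges are IAO charges.

A: The labelled atoms as drawn are the ring nitrogen N2, the ring carbon C8 and the azide nitrogens N4, N3 and N6; N2-N6 forms, C8-N4 gains bond order and N3-N6 loses bond order.

B: The labelled atoms bear 0.37 e less charge, whatever its sign, at the transition state than at the reactant end of the path.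

A: Of every 100 steps computed alike whose labelled atoms bear over 0.10 e less charge, signs aside, at the transition state, acetonitrile in the conductor-like model lowers the barrier in 31, leaves it about the same in 36 and raises it in 33: this step is one of the 31 with the lower barrier; in SMD acetonitrile lowers this step's barrier.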